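What does this step do to its atoms, and how high is its barrier?

Start with the drawing and the groups on the reacting atoms: `C[S@@:4](=[O:1])[C:3]1(c2ccco2)CCC[CH2:8]1>>C[S:4][OH:1].c1coc([C:3]2=[CH:8]CCC2)c1`. As drawn, from left to right, this step is a sulfoxide syn elimination. In the reactant, S4 carries a methyl group, a double bond to O1 and a single bond to C3. C3 belongs to a five-membered carbon ring and has no hydrogen. Besides S4 and its two ring neighbours, it bears a furan ring, joined through the furan carbon next to the furan oxygen. One of the ring neighbours of C3 is C8, a methylene carbon that holds H8. The H8-C8 bond breaks, the H8-O1 bond forms, and the C3-S4 bond breaks. C8-C3 rises to a double bond, and S4-O1 drops to a single bond. Two molecules result. In the small one, S4 bears the methyl group and O1, and O1 bears the former H8. The other is a cyclopentene: C3 now bears the furan ring beside the new double bond, and C8 has one hydrogen.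

In the steps of this class one molecule passes through the saddle point; either barrier is a height above the reactant at its lowest located minimum; energies, harmonic frequencies and geometries are from B3LYP-D3(BJ)/def2-SVP, gas phase. At absolute zero the vibrations still hold energy, the zero-point energy; its change up to the saddle point corrects the electronic barrier. This step shows 15.4 kcal/mol as electronic barrier and 11.5 kcal/mol with zero-point energy, hence a correction of -3.9 kcal/mol. 127 steps of the class are counted: their median correction is -3.9 kcal/mol, and four of five run from -4.3 kcal/mol to -3.6 kcal/mol; this step's correction lies inside that range. For a further step of the class: its electronic barrier less 3.9 kcal/mol, margin 0.4 kcal/mol: enough in at least four of five counted steps. Here: 15.4 kcal/mol less 3.9 kcal/mol leaves 11.5 kcal/mol, against 11.5 kcal/mol computed: 0.0 kcal/mol apart, inside the margin. With the geometries unchanged, a better level, ωB97M-V/def2-TZVP, gives this step an electronic barrier of 30.4 kcal/mol.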